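`COC/[CH:1]=[S+:8]/[O-:4].C[C:6]#[C:2]c1ccoc1>>COC[C@H:1]1[S:8][O:4][C:6](C)=[C:2]1c1ccoc1`

`COC/[CH:1]=[S+:8]/[O-:4].C[C:6]#[C:2]Br>>COC[C@H:1]1[S:8][O:4][C:6](C)=[C:2]1Br`

One class holds both reactions shown: taken from left to right as drawn, either one is a 1,3-dipolar cycloaddition of a sulfine (a thiocarbonyl oxide) to an alkyne.

Same in both: the sulfine on the left-hand side. Its C1 carries a hydrogen and a methoxymethyl group and is double-bonded to S8, and S8 is bonded to O4, with a formal positive charge on S8 and a formal negative charge on O4. Beside it stands an alkyne, with C2 triple-bonded to C6 and a methyl group on C6. Each right-hand side is a single molecule with a ring of five atoms, running C1, S8, O4, C6, C2 and back to C1. In the 3-furyl member and the bromo member alike, C1-C2 and O4-C6 are the new bonds, and no bond between two atoms is gone outright. C1-S8 drops to a single bond, C2-C6 drops to a double bond, and the formal charges on S8 and O4 are gone. The one changed group is on C2: a 3-furyl group in the 3-furyl member, a bromine atom in the bromo member. On both sides it sits directly on an atom whose bonds change; on the right-hand side that atom is a ring atom, bonded to C1 and C6.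

Neither the kind of energy nor the medium changes: each number is an electronic reaction energy in the gas phase; for both members the reaction energy is taken between the separate, relaxed molecules of the two sides, right-hand side less left-hand side; which member has the lower, that is the more negative, reaction energy is said only for differences above 1.0 kcal/mol; the same structures, those optimised at B3LYP-D3(BJ)/def2-SVP, are used at both levels. At B3LYP-D3(BJ)/def2-SVP, -65.1 kcal/mol is computed as the reaction energy of the 3-furyl member, -72.5 kcal/mol as that of the bromo member; the two differ by 7.4 kcal/mol, with the bromo member the lower. At B3LYP-D3(BJ)/def2-TZVP the reaction energy of the 3-furyl member is -45.3 kcal/mol and that of the bromo member -53.8 kcal/mol; the difference comes to 8.5 kcal/mol, and the lower value belongs to the bromo member. Subtracting the 3-furyl member's reaction energy from the bromo member's gives the energy of a formal exchange: the bromo member's reaction forwards, the 3-furyl member's backwards. As the level changes, the 3-furyl member's reaction energy shifts by +19.8 kcal/mol, the bromo member's by +18.7 kcal/mol; the difference was -7.4 kcal/mol and becomes -8.5 kcal/mol: a change of 1.1 kcal/mol. The count for this class covers 566 pairs built from 461 reactions: 0.6 kcal/mol is the median size of a difference's change, 18.9 kcal/mol that of a reaction energy's shift; in eight pairs out of ten the change is 1.3 kcal/mol or less; 435 pairs can be ranked at B3LYP-D3(BJ)/def2-SVP, and at B3LYP-D3(BJ)/def2-TZVP the ranking is unchanged in 389, reversed in none and lost, as too close, in 46; that count includes this pair. For a pair of the class that was not counted, take the difference at B3LYP-D3(BJ)/def2-TZVP to be its value at B3LYP-D3(BJ)/def2-SVP: within 1.3 kcal/mol of that value eight times out of ten; in 389 of the 435 ranked pairs the lower member stays the same; for a single reaction energy the median shift is 18.9 kcal/mol, two times the difference's 0.6 kcal/mol or more; the 1.3 kcal/mol reflects how the differences scatter, not how accurate either level is. Held against that rule, this pair's difference changes by 1.1 kcal/mol, within the rule's 1.3 kcal/mol; the bromo member stays the lower member, at B3LYP-D3(BJ)/def2-SVP and at B3LYP-D3(BJ)/def2-TZVP.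

How often such an estimate holds was counted on some computed cases of the class; for further cases it may hold less often.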